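At the reactant end of the path, everything stands as drawn: one molecule of nitrile sulfide, `COC(=O)CC#[N+][S-]`, and one of alkyne, `C#Cc1ccccn1`. I write the two sides down and mark which atoms meet: `COC(=O)C[C:2]#[N+:4][S-:7].c1ccc([C:3]#[CH:9])nc1>>COC(=O)C[c:2]1[n:4][s:7][cH:9][c:3]1-c1ccccn1`. As drawn, from left to right, this step is a 1,3-dipolar cycloaddition of a nitrile sulfide to an alkyne.

Take the nitrile sulfide. C2 carries a methylene group that leads to a methyl ester, and C2 is joined by a triple bond to N4, which is drawn with a positive charge. N4 in turn holds S7, drawn with a negative charge. The labelled part of this molecule is a chain of three atoms: C2, N4 and S7. In the alkyne, C3 carries the pyridine ring, at the ring carbon next to the ring nitrogen, and C9 is the end carbon with its one hydrogen.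

Two bonds form: C2-C3 and S7-C9. The two ends of the three-atom chain are the atoms that join the two alkyne carbons. C2-N4 and C3-C9 are drawn as triple bonds on the left and as ring bonds on the right. The molecule on the right has a five-membered ring with one nitrogen, one sulfur and three carbons. The pyridine ring and the ester side chain sit on neighbouring ring carbons, and the one hydrogen of the alkyne end stays on the ring carbon beside sulfur.

Three things are open for anyone planning to make this ring. Where on the path does the transition state lie? How high is the barrier? Do the two new bonds change together or one after the other?

Two conventions come in for the numbers. What follows is electronic energy at B3LYP-D3(BJ)/def2-SVP in the gas phase wherever nothing else is named, with each barrier counted from the complex of the two partners. Charges are IAO charges and bond orders are Wiberg bond orders in the IAO basis.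

The place to look at is the top of the climb, and the two gaps to read there are C2-C3 and S7-C9. The transition state lies at 25% of the stretch of the path in which the bonds change. At 25% of the stretch of the path in which the bonds change the electronic energy at B3LYP-D3(BJ)/def2-SVP in the gas phase is 14.8 kcal/mol above the complex of the two partners, with C2-C3 at 2.37 Å (bond order 0.20), S7-C9 at 2.62 Å (0.28). Judged by how far the bond changes have come, the transition state is early.

For planning, the height of that top is the number I want. The calculation puts on this step a barrier in electronic energy above the complex of the two partners at B3LYP-D3(BJ)/def2-SVP in the gas phase that comes to 14.8 kcal/mol. Beside it stands a barrier in electronic energy above the complex of the two partners at ωB97M-V/def2-TZVP//B3LYP-D3(BJ)/def2-SVP in the gas phase that comes to 16.9 kcal/mol.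

Next come the two new bonds across the whole stretch in which they change, taken one label at a time. C2-C3 reaches half of its change at 49% of the stretch of the path in which the bonds change, and S7-C9 reaches half of its change at 49% of that stretch. The path runs in one stage.

Now go on towards the close of that stretch and read the same two distances again. At 98% of the stretch of the path in which the bonds change the electronic energy at B3LYP-D3(BJ)/def2-SVP in the gas phase is 58.3 kcal/mol below the complex of the two partners, with C2-C3 at 1.48 Å (bond order 1.15), S7-C9 at 1.87 Å (1.12). At 98% of that stretch the path is not yet at its end: the energy there lies 15.3 kcal/mol above the minimum at the product end of the path. For the step the calculation finds a -73.6 kcal/mol reaction energy in electronic energy between the minima at the two ends of the path at B3LYP-D3(BJ)/def2-SVP in the gas phase.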